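`Cl[C:7]#[N+:4][O-:5].c1coc([CH:1]=[S:3])n1`

A chlorine atom sits on C7 of the nitrile oxide `Cl[C:7]#[N+:4][O-:5]`, whose next atom along the chain, N4, bears a formal positive charge, and whose terminal O5 bears a formal negative charge. In the thioaldehyde `c1coc([CH:1]=[S:3])n1`, C1 carries a hydrogen and an oxazole ring, attached through the ring carbon that lies between the ring oxygen and the ring nitrogen, and S3 is the terminal atom of the carbon-sulfur double bond. The product side is the ring compound `Cl[C:7]1=[N:4][O:5][C@@H:1](c2ncco2)[S:3]1`. As drawn, from left to right, this step is a 1,3-dipolar cycloaddition of a nitrile oxide to a thiocarbonyl group. Two bonds form: C7-S3 joins the chlorine-bearing carbon to sulfur, and O5-C1 joins the oxygen to the carbon of the former thiocarbonyl group. The triple bond C7-N4 is a double bond on the product side, and S3-C1 drops to a single bond. The formal charges of N4 and O5 are absent from the product as drawn. The new five-membered ring runs C7, S3, C1, O5, N4, with the oxazole ring as a substituent at C1. C1, now bonded to O5, S3, hydrogen and the oxazole ring, is a stereocentre, drawn as a single configuration. The energies are electronic, in the gas phase; each reaction energy is taken between the separate, relaxed molecules of the two sides; only the level of the energy changes: the geometries are those of B3LYP-D3(BJ)/def2-SVP. The reaction energy of this step is -37.0 kcal/mol at B3LYP/def2-SVP, -43.1 kcal/mol at B3LYP-D3(BJ)/def2-SVP: a shift of -6.1 kcal/mol. Over 71 counted steps of this class, the shift has a median of -6.8 kcal/mol, eight of ten from -7.9 kcal/mol to -5.3 kcal/mol; among those counted, this step lies inside that span. On a further step of the class, its reaction energy at B3LYP/def2-SVP less 6.8 kcal/mol stands for the one at B3LYP-D3(BJ)/def2-SVP, with a margin of 1.5 kcal/mol (how far the span above reaches from its median); what the margin covers is the shift's spread among the counted steps, not the error of either level. On this step: -37.0 kcal/mol less 6.8 kcal/mol gives -43.8 kcal/mol; the calculation at B3LYP-D3(BJ)/def2-SVP has -43.1 kcal/mol; the difference, 0.7 kcal/mol, is inside the margin. With the geometries unchanged, a better level, ωB97M-V/def2-TZVP, gives this step a reaction energy of -53.3 kcal/mol.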